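Exam question: what path does the step `C/[N+:1]([O-:6])=[CH:9]/C1CC1.C1COC([C:2]#[N:7])O1>>C[N:1]1[O:6][C:2](C2OCCO2)=[N:7][C@@H:9]1C1CC1` take, and how high is its barrier?

Answer. In `C/[N+:1]([O-:6])=[CH:9]/C1CC1`, N1 carries a methyl group and bears the formal positive charge. O6 sits on N1 and bears the formal negative charge. N1 is double-bonded to C9, and C9 carries one hydrogen and a cyclopropyl group. In `C1COC([C:2]#[N:7])O1`, C2 is triple-bonded to N7 and joined on its other side to a carbon of a ring. That ring has five members, two of them oxygen atoms, and it stands unchanged on the right of the arrow.

Reading the two sides against each other, two bonds form: C9-N7 and O6-C2. C9-N1 drops to a single bond. N7-C2, drawn triple on the left, is drawn double on the right in `C[N:1]1[O:6][C:2](C2OCCO2)=[N:7][C@@H:9]1C1CC1`. The formal charges on N1 and O6 are gone there. N1, O6, C2, N7 and C9 now stand in one ring, with N1 still carrying its methyl group and C9 its cyclopropyl group.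

The step drawn here, read from left to right, is a 1,3-dipolar cycloaddition of a nitrone to a cyano group.

Three things are open: where the transition state lies, how high it stands, and how far the bond changes have come there. Unless something else is named, an energy here is an electronic energy at B3LYP-D3(BJ)/def2-SVP in the gas phase and a barrier is counted from the complex of the two partners. Bond orders are Wiberg bond orders in the IAO basis. The path runs in one stage.

The atoms to watch along the path are C9 with N7 and O6 with C2: once 1% of the stretch of the path in which the bonds change lies behind, the electronic energy at B3LYP-D3(BJ)/def2-SVP in the gas phase has come to 5.9 kcal/mol above the complex of the two partners; C9-N7 measures 2.72 Å (bond order 0.03), O6-C2 measures 2.42 Å (0.08).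

Where does the transition state lie? The transition state lies at 56% of the stretch of the path in which the bonds change.

What do C9-N7 and O6-C2 measure at that point? Once 56% of the stretch of the path in which the bonds change lies behind, the electronic energy at B3LYP-D3(BJ)/def2-SVP in the gas phase has come to 18.0 kcal/mol above the complex of the two partners; C9-N7 measures 2.14 Å (bond order 0.34), O6-C2 measures 1.80 Å (0.48).

How high does the barrier stand? The calculation arrives at a barrier that comes to 18.0 kcal/mol above the complex of the two partners, in electronic energy at B3LYP-D3(BJ)/def2-SVP in the gas phase. Beside it stands a barrier that comes to 17.6 kcal/mol above the complex of the two partners, in electronic energy at ωB97M-V/def2-TZVP//B3LYP-D3(BJ)/def2-SVP in the gas phase.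

How far have the bond changes come at the transition state? Judged by how far the bond changes have come at the transition state, 39% on average (under 40% early, over 60% late), the transition state is early; the per cent of the stretch says where it lies on the way, which is another measure.

Beyond the transition state, C9-N7 and O6-C2 are again the bonds to read: once 74% of the stretch of the path in which the bonds change lies behind, the electronic energy at B3LYP-D3(BJ)/def2-SVP in the gas phase has come to 10.2 kcal/mol above the complex of the two partners; C9-N7 measures 1.90 Å (bond order 0.64), O6-C2 measures 1.55 Å (0.80).

From the point at 74% of that stretch the energy has 26.6 kcal/mol yet to fall to the minimum at the product end of the path. The step has a reaction energy of -16.4 kcal/mol between the minima at the two ends of the path, in electronic energy at B3LYP-D3(BJ)/def2-SVP in the gas phase.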